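`N#Cc1ccc([C@H:2]2[CH:3]=[CH:7][S:6]2)cc1>>N#Cc1ccc(/[CH:2]=[CH:3]/[CH:7]=[S:6])cc1`

`Fc1ccc([C@H:2]2[CH:3]=[CH:7][S:6]2)cc1>>Fc1ccc(/[CH:2]=[CH:3]/[CH:7]=[S:6])cc1`

As drawn, from left to right, either reaction is a four-electron ring opening of a 2H-thiete.

The single change between the two structures: the 4-cyanophenyl member has a cyano group where the 4-fluorophenyl member has a fluorine. Each reactant holds a four-membered ring of S6, C2, C3 and C7, with the ring's double bond between C3 and C7. C2 is the saturated ring carbon: it holds one hydrogen and the aryl group, and it is joined to S6 and C3. Sulfur S6 links C2 to C7.

In both members one bond breaks, S6-C2, and none forms. C3-C2 rises to a double bond, C7-C3 drops to a single bond, and S6-C7 rises to a double bond.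

Position of the change: the aryl group stands directly on C2, an atom that loses a bond. The cyano group or the fluorine sits further off, on the benzene ring carbon opposite the one bonded to C2. The benzene ring is drawn alike on both sides of each reaction.

The products are open-chain thioaldehydes: the aryl group sits on C2, the C2-C3 double bond is drawn trans, and S6 stands at the end of the chain.

Two barriers that lie 1.0 kcal/mol or less apart count as too close to call; both members' barriers are counted from the reactant at its lowest located minimum; the energies at both levels rest on the geometries optimised at B3LYP-D3(BJ)/def2-SVP; the kind of energy and the medium stay the same throughout: electronic energy, in the gas phase.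

The 4-cyanophenyl member comes to a barrier of 15.1 kcal/mol at B3LYP/def2-SVP, the 4-fluorophenyl member to one of 13.4 kcal/mol: the two lie 1.7 kcal/mol apart, and the 4-fluorophenyl member has the lower barrier.

At B3LYP-D3(BJ)/def2-SVP the barrier is 15.8 kcal/mol for the 4-cyanophenyl member and 14.0 kcal/mol for the 4-fluorophenyl member; the 4-fluorophenyl member's is the lower by 1.8 kcal/mol.

With the change of level the 4-cyanophenyl member's barrier moves by +0.7 kcal/mol and the 4-fluorophenyl member's by +0.6 kcal/mol; taken as the 4-fluorophenyl member's barrier less the 4-cyanophenyl member's, the gap is -1.7 kcal/mol at B3LYP/def2-SVP and -1.8 kcal/mol at B3LYP-D3(BJ)/def2-SVP, a move of 0.1 kcal/mol.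

Taking the counted pairs of the class together, 114 pairs of 91 reactions, a barrier's move has a median size of 0.4 kcal/mol, a gap's move one of 0.1 kcal/mol, and eight of ten gaps move by no more than 0.4 kcal/mol; the order that is called at B3LYP/def2-SVP, in 71 pairs, stands at B3LYP-D3(BJ)/def2-SVP in 70, is turned round in none and is too close to call in 1; the count takes in this pair too.

As for a further pair of this class, what the gap is at B3LYP/def2-SVP serves as the estimate at B3LYP-D3(BJ)/def2-SVP, and eight of ten stay within 0.4 kcal/mol of that; a single barrier is another matter: its median move, 0.4 kcal/mol, is at least twice the gap's, 0.1 kcal/mol; these numbers leave aside how near either level comes to the truth.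

The gap of this pair moves by 0.1 kcal/mol, which lies within the 0.4 kcal/mol that covers eight cases of ten; the pair's order holds: the 4-fluorophenyl member has the lower barrier at B3LYP/def2-SVP and at B3LYP-D3(BJ)/def2-SVP.

How often such an estimate holds was counted on some computed cases of the class; for further cases it may hold less often.

With the geometries unchanged, a better level, ωB97M-V/def2-TZVP, gives barriers of 23.6 kcal/mol for the 4-cyanophenyl member and 21.6 kcal/mol for the 4-fluorophenyl member.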